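The reactant `CO[C:7]1([NH:1]C)[O:9][CH:2]1O` is a three-membered ring made of C7, O9 and C2. C7 carries two substituents outside the ring, a methoxy group and the methylamino group whose nitrogen is N1. C2 carries a hydroxyl group and a hydrogen. In the product `CO[C:7](=[O:9])[CH:2](O)[NH:1]C` the ring is gone, O9 is the carbonyl oxygen of a methyl ester at C7, and N1 sits on C2 next to the hydroxyl group. Reading one structure against the other, C2-O9 breaks, N1-C7 breaks and C2-N1 forms, while C7-O9 rises to a double bond. The reacting atoms N1, C7, O9 and C2 make up a ring of four atoms at the transition state.

From the structures alone, the forecaster reasoned that the hydroxyl group on C2 would stabilise positive charge growing there as the ring bond to oxygen stretches. It reasoned that this should make C2-O9 give way before N1-C7. O9 was expected to push toward C7 as the ring opens, and only then would the nitrogen swing across to C2. The forecaster pictured a single saddle point placed after the ring opening, so that the transition state would be late. It expected the two bonds to nitrogen to change on the descent, so that the path would run in two stages, opening and then migration. For the height of the climb, the forecaster argued that opening such a ring unaided should be costly, and it thought that the ester carbonyl of the product would offset part of that cost.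

Some conventions are needed to follow the path. For all that concerns bonding, by bond order is meant the Wiberg bond order in the IAO basis. For the energies, the level is B3LYP-D3(BJ)/def2-SVP in the gas phase and the energies are given in electronic energy, unless something else is named; a barrier is counted from the minimum at the reactant end of the path.

The place to look at on the way from the reactant end is the top of the profile, where the three bonds around N1, C2 and O9 can be inspected side by side: at 46% of the stretch of the path in which the bonds change the electronic energy at B3LYP-D3(BJ)/def2-SVP in the gas phase is 33.1 kcal/mol above the minimum at the reactant end of the path, with C2-N1 at 2.19 Å (bond order 0.32), C2-O9 at 2.25 Å (0.22), N1-C7 at 1.51 Å (0.82). Where does the saddle point lie? The transition state lies at 46% of the stretch of the path in which the bonds change. Regarding its position, the blind forecast that the transition state would be late does not hold: judged by how far the bond changes have come, the transition state is central.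

How do the bonds stand relative to one another there? According to the bond orders, C2-O9 is further along than N1-C7 at the transition state, and C2-O9 is further along than C2-N1 at the transition state. The whole course can be described by the midpoint of each bond's change. C2-O9 reaches half of its change at 25% of the stretch of the path in which the bonds change. C2-N1 reaches half of its change at 63% of that stretch, and N1-C7 reaches half of its change at 72% of that stretch. On the sequence of the two breaking bonds, the blind forecast that C2-O9 would change before N1-C7 along the path holds: along the path C2-O9 changes before N1-C7. The forecast that the path would run in two stages does not hold: the path runs in one stage.

What remains is the far end of the stretch, where the question is what N1 is attached to and where the energy stands relative to the start. In the calculation, at 99% of the stretch of the path in which the bonds change the electronic energy at B3LYP-D3(BJ)/def2-SVP in the gas phase is 16.2 kcal/mol below the minimum at the reactant end of the path, with C2-N1 at 1.50 Å (bond order 0.93), C2-O9 at 2.35 Å (0.05), N1-C7 at 2.11 Å (0.13).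

The height of the climb can now be stated. The path yields a barrier in electronic energy above the minimum at the reactant end of the path at B3LYP-D3(BJ)/def2-SVP in the gas phase that comes to 33.1 kcal/mol. A single-point evaluation on the same geometries gives a barrier in electronic energy above the minimum at the reactant end of the path at ωB97M-V/def2-TZVP//B3LYP-D3(BJ)/def2-SVP in the gas phase that comes to 37.7 kcal/mol. As for the height at the level of the geometry, the blind forecast of 30.0 kcal/mol for the barrier in electronic energy above the minimum at the reactant end of the path at B3LYP-D3(BJ)/def2-SVP in the gas phase lies 3.1 kcal/mol under the calculated value.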